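In the nitrile sulfide `[CH:1]#[N+:7][S-:4]`, C1 bears one hydrogen as its sole substituent, N7 stands next to it with the positive formal charge, and the terminal S4 carries the negative one. In acetaldehyde, `C[CH:8]=[O:9]`, the carbonyl carbon C8 bears a methyl group and a hydrogen, and O9 is the carbonyl oxygen. The step as drawn is `[CH:1]#[N+:7][S-:4].C[CH:8]=[O:9]>>C[C@H:8]1[CH:1]=[N:7][S:4][O:9]1`. The step drawn here, read from left to right, is a 1,3-dipolar cycloaddition of a nitrile sulfide to a carbonyl group. This way round is one of two ways in which these two partners could add; calculation alone does not settle which way such partners take in an experiment. Two bonds form: C1-C8 joins the two carbons, and S4-O9 joins the sulfur end of one molecule to the oxygen of the other. C1-N7, drawn triple in the reactant, is drawn double in the product, and C8-O9 drops to a single bond. What is new in `C[C@H:8]1[CH:1]=[N:7][S:4][O:9]1` is a five-membered ring free of formal charges, in which C8 now bears the methyl group, a hydrogen, C1 and O9 as a stereocentre, and S4 bears N7 and O9. In this class two molecules meet at the saddle point; level, geometries and harmonic frequencies: B3LYP-D3(BJ)/def2-SVP; ideal gases, 298.15 K, 1 atm each; barriers count from the separated molecules. Three terms lead from the electronic barrier to the free energy of activation: zero-point energy, thermal enthalpy, and minus the temperature times the entropy, each as a change. In free energy the barrier of this step reads 26.5 kcal/mol, in electronic energy 13.8 kcal/mol: they differ by the correction, +12.7 kcal/mol. By itself the entropy term is +12.0 kcal/mol: two molecules that moved freely are one unit at the saddle point, and that motion is now vibration. 52 of this class's steps give a median correction of +13.8 kcal/mol; their middle four fifths span +12.3 kcal/mol to +15.1 kcal/mol; the step told here lies inside that range. A margin of 1.5 kcal/mol around the electronic barrier plus 13.8 kcal/mol took in at least four in five of these steps: keep it for a further step. Applied here the rule yields 27.6 kcal/mol, the calculation 26.5 kcal/mol; that leaves 1.1 kcal/mol, which is inside the margin.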